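`C/[N+:3]([CH2-:9])=[CH:5]\C#N.CC(C)(C)[CH:2]=[CH2:1]>>CC(C)(C)[C@@H:2]1[CH2:9][N:3](C)[C@H:5](C#N)[CH2:1]1`

`C/[N+:3]([CH2-:9])=[CH:5]\C#N.FC(F)(F)C(F)(F)[CH:2]=[CH2:1]>>C[N:3]1[CH2:9][C@@H:2](C(F)(F)C(F)(F)F)[CH2:1][C@H:5]1C#N`

The two reactions shown share their class: either one, taken from left to right as drawn, is a 1,3-dipolar cycloaddition of an azomethine ylide to an alkene.

Notes to self. One change between the two drawings: the group on C2, tert-butyl in the tert-butyl member, pentafluoroethyl in the pentafluoroethyl member. The left-hand side of each reaction has two separate molecules. One is the azomethine ylide, identical in both members: N3 carries a methyl group, a double bond to C5 and a single bond to C9; C5 carries a hydrogen and the cyano group; C9 is a methylene end. Formal charges: plus on N3, minus on C9. The other is a terminal alkene: C1 is the methylene end, double-bonded to C2, and C2 carries a hydrogen and the varied group. The right-hand side is one molecule, a five-membered ring of C1, C2, C9, N3 and C5, with no formal charges. In both members, C5-C1 and C9-C2 are new bonds, and they close the ring. C1-C2 drops to a single bond. The nitrogen-carbon double bond of the ylide is gone as well, leaving N3 and C5 linked by a single bond. The varied group sits on C2 on both sides, directly on an atom whose bonds change. The atom joining it to C2 is the quaternary carbon in the tert-butyl member and the difluorinated carbon in the pentafluoroethyl member.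

A reaction energy is, for both members, the difference between the separate, relaxed molecules of the two sides, left-hand side subtracted from right-hand side; the structures of reactants and products were optimised once, in the gas phase, and both media use them; the level B3LYP-D3(BJ)/def2-SVP and electronic energy are common to the four reaction energies; which member has the lower, that is the more negative, reaction energy is said only for differences above 1.0 kcal/mol.

For the reaction energy in the gas phase the calculation returns -57.8 kcal/mol for the tert-butyl member and -60.9 kcal/mol for the pentafluoroethyl member; the difference comes to 3.1 kcal/mol, and the lower value belongs to the pentafluoroethyl member.

The tert-butyl member's reaction energy in a conductor-like polarizable continuum model of toluene amounts to -55.4 kcal/mol, the pentafluoroethyl member's to -58.8 kcal/mol; the difference comes to 3.4 kcal/mol, and the lower value belongs to the pentafluoroethyl member.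

The pentafluoroethyl member's reaction energy less the tert-butyl member's equals the energy of an exchange on paper, in which the pentafluoroethyl member's reaction runs forwards and the tert-butyl member's backwards.

The tert-butyl member's reaction energy shifts by +2.4 kcal/mol between the gas phase and the conductor-like model of toluene; the pentafluoroethyl member's shifts by +2.1 kcal/mol; with its sign, the difference is -3.1 kcal/mol before and -3.4 kcal/mol after the change, 0.3 kcal/mol apart.

The count for this class covers 381 pairs built from 354 reactions: 0.3 kcal/mol is the median size of a difference's change, 2.3 kcal/mol that of a reaction energy's shift; in eight pairs out of ten the change is 0.5 kcal/mol or less; ranking is possible in the gas phase for 298 pairs: in the conductor-like model of toluene the ranking comes out the same in 288, opposite in none, too close to call in 10; this pair was itself counted.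

If the pair is a new one of this class, take the difference in the conductor-like model of toluene to be its value in the gas phase: within 0.5 kcal/mol of that value eight times out of ten; of the 298 ranked pairs the ranking survives in 288; for a single reaction energy the median shift is 2.3 kcal/mol, two times the difference's 0.3 kcal/mol or more; what is measured is the change of medium, not the error of the continuum model.

In this pair the difference changes by 0.3 kcal/mol, within the rule's 0.5 kcal/mol; and the pentafluoroethyl member keeps the lower reaction energy from the gas phase to the conductor-like model of toluene.

How often such an estimate holds was counted on some computed cases of the class; for further cases it may hold less often.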